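Read the reactant `[CH2:2]=[CH:6][O:3][CH2:9][C:5](=[CH2:7])C1OCCO1` as drawn. An oxygen, O3, links a vinyl group (C6 and C2) to a methylene, C9. That methylene hangs on C5, which carries a double bond to the terminal methylene C7 and also bears a five-membered ring holding two oxygens. In the product `[CH2:9]=[C:5]([CH2:7][CH2:2][CH:6]=[O:3])C1OCCO1` the C2-C7 bond forms and the O3-C9 bond breaks. C6-O3 rises to a double bond and C9-C5 rises to a double bond. C2-C6 drops to a single bond and C5-C7 drops to a single bond. C6 ends up as an aldehyde carbon. At the saddle point the reacting atoms form a ring of six atoms, in the boat shape.

The forecaster reasoned that the ring substituent on C5 sits on a carbon that neither makes nor breaks a bond, so that it should hardly touch the barrier. The forecaster judged the chair to be the easier shape and expected the boat to cost extra on top of a plain chair barrier. For the reaction energy it reasoned that a carbonyl is gained in exchange for a weaker pi bond, that an ether bond is traded for a carbon-carbon bond, and that heat should be released.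

Now to energies, where the level is ωB97M-V/def2-TZVP//B3LYP-D3(BJ)/def2-SVP in the gas phase and the energies are given in electronic energy, unless something else is named; a barrier is counted from the reactant at its lowest located minimum. For this boat path the calculation finds a barrier in electronic energy above the reactant at its lowest located minimum at ωB97M-V/def2-TZVP//B3LYP-D3(BJ)/def2-SVP in the gas phase that comes to 36.6 kcal/mol. On the height of the climb, the blind forecast of 34.0 kcal/mol for the barrier in electronic energy above the reactant at its lowest located minimum at ωB97M-V/def2-TZVP//B3LYP-D3(BJ)/def2-SVP in the gas phase lies 2.6 kcal/mol under the calculated value. From one side of the equation to the other there is a reaction energy of -18.1 kcal/mol in electronic energy between the separate, relaxed molecules of the two sides at ωB97M-V/def2-TZVP//B3LYP-D3(BJ)/def2-SVP in the gas phase. The blind forecast of -19.0 kcal/mol for the reaction energy in electronic energy between the separate, relaxed molecules of the two sides at ωB97M-V/def2-TZVP//B3LYP-D3(BJ)/def2-SVP in the gas phase lies 0.9 kcal/mol under the calculated value and counts as a hit.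

The same saddle point carries other numbers. With vibrations counted in, going from electronic energy to electronic energy with zero-point energy at B3LYP-D3(BJ)/def2-SVP in the gas phase lowers the barrier, counted from the reactant at its lowest located minimum, by 1.6 kcal/mol. Next, going from electronic energy to enthalpy at B3LYP-D3(BJ)/def2-SVP in the gas phase lowers the barrier, counted from the reactant at its lowest located minimum, by 2.0 kcal/mol. The free energy of activation is the free-energy gap between saddle point and reactant, the quantity that enters a rate expression. Here one gets a barrier in free energy (harmonic, 1 M) above the reactant at its lowest located minimum at ωB97M-V/def2-TZVP//B3LYP-D3(BJ)/def2-SVP in the gas phase that comes to 35.8 kcal/mol. With the soft vibrations treated differently comes a barrier in free energy (low modes after Grimme, 1 M) above the reactant at its lowest located minimum at ωB97M-V/def2-TZVP//B3LYP-D3(BJ)/def2-SVP in the gas phase that comes to 35.6 kcal/mol.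

Keeping the geometries and changing the method, the barrier in electronic energy above the reactant at its lowest located minimum in the gas phase, always with the saddle point and the minima on both sides as optimised at B3LYP-D3(BJ)/def2-SVP, comes to 31.3 kcal/mol at B3LYP-D3(BJ)/def2-SVP, 32.4 kcal/mol at B3LYP/6-31G(d), 38.0 kcal/mol at M06-2X/6-31G(d), 38.1 kcal/mol at M06-2X/def2-TZVP and 36.6 kcal/mol at ωB97M-V/def2-TZVP. Against the geometry's own method, going from B3LYP-D3(BJ)/def2-SVP to M06-2X/def2-TZVP//B3LYP-D3(BJ)/def2-SVP, in electronic energy in the gas phase, raises the barrier, counted from the reactant at its lowest located minimum, by 6.8 kcal/mol. Solvent models come at the end: going from the gas phase to the SMD (solvation model based on density) continuum model of toluene at B3LYP-D3(BJ)/def2-SVP, in electronic energy, moves the barrier, counted from the reactant at its lowest located minimum, by 0.9 kcal/mol, which counts as about the same, and going from the gas phase to the SMD (solvation model based on density) continuum model of acetonitrile at B3LYP-D3(BJ)/def2-SVP, in electronic energy, lowers the barrier, counted from the reactant at its lowest located minimum, by 1.2 kcal/mol.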